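`Clc1cccc([C:4]2=[CH:8][CH:3]=[CH:7][C@H:1]2[SiH3:9])c1>>Clc1cccc([C:4]2([SiH3:9])[CH:1]=[CH:7][CH:3]=[CH:8]2)c1`

`CO[C:4]1=[CH:8][CH:3]=[CH:7][C@@H:1]1[SiH3:9]>>CO[C:4]1([SiH3:9])[CH:8]=[CH:3][CH:7]=[CH:1]1`

The pair shown is made of two reactions of a single class: from left to right as drawn, a [1,5]-sigmatropic shift of a silyl group around a cyclopentadiene ring each time.

Same in both: a five-membered carbon ring carrying one silyl group and one further group. The labels run identically through the 3-chlorophenyl member and the methoxy member, and one account of the bonds serves both. Left-hand side: C4-C8 and C3-C7 are the ring's double bonds, and C1 is its saturated carbon, holding Si9 and one hydrogen, bonded to C4 and C7. C4 carries the varied group. Right-hand side: C4 is the saturated carbon, holding both Si9 and the varied group, and C1 holds one hydrogen and no silicon. Si9-C4 forms and Si9-C1 breaks. C1-C7 and C8-C3 each rise to a double bond; C4-C8 and C3-C7 each drop to a single bond. The one changed group: the 3-chlorophenyl member has a 3-chlorophenyl ring bonded to C4 through a ring carbon, and the methoxy member has a methoxy group bonded to C4 through oxygen. On both sides that group sits directly on C4, an atom whose bonds change. On the left-hand side C4 is next to C1, the carbon holding Si9; on the right-hand side the group and Si9 share C4.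

Right-hand side less left-hand side, taken between the reactant and the product, each at its lowest located minimum: that is either member's reaction energy; lower means more negative or less positive, and a lower member is named only where the two differ by more than 1.0 kcal/mol; the same structures, optimised at B3LYP-D3(BJ)/def2-SVP, are used for both kinds of energy, and the harmonic frequencies come from that level; only the kind of energy changes; level and medium stay B3LYP-D3(BJ)/def2-SVP and the gas phase; free energy is meant at 298.15 K, with each molecule as an ideal gas at 1 atm.

In electronic energy, 7.6 kcal/mol is computed as the reaction energy of the 3-chlorophenyl member, 14.8 kcal/mol as that of the methoxy member: the 3-chlorophenyl member is lower in reaction energy by 7.2 kcal/mol.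

The reaction energies in free energy are 7.6 kcal/mol (the 3-chlorophenyl member) and 14.6 kcal/mol (the methoxy member): the 3-chlorophenyl member is lower in reaction energy by 7.0 kcal/mol.

On paper, the methoxy member's reaction forwards and the 3-chlorophenyl member's backwards add up to an exchange, whose energy is the methoxy member's reaction energy less the 3-chlorophenyl member's.

As the kind of energy changes, the 3-chlorophenyl member's reaction energy shifts by 0.0 kcal/mol, the methoxy member's by -0.2 kcal/mol; the difference between the two changes by 0.2 kcal/mol, from +7.2 kcal/mol to +7.0 kcal/mol.

For 127 pairs from 106 reactions of the class, one reaction energy shifts by 0.3 kcal/mol and a pair's difference by 0.4 kcal/mol (median sizes); in eight pairs out of ten the difference changes by 0.7 kcal/mol at most; for the 108 pairs that can be ranked in electronic energy, the ranking in free energy is the same in 98, reversed in none and too close to call in 10; that count includes this pair.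

On a further pair from this class, carry the difference in electronic energy over unchanged; eight times out of ten the difference in free energy lies within 0.7 kcal/mol of that; in 98 of the 108 ranked pairs the lower member stays the same; here the difference is no steadier than a single reaction energy, whose median shift is 0.3 kcal/mol against 0.4 kcal/mol; what is measured is the change of the kind of energy, not the error of the harmonic treatment.

Carried over unchanged, this pair's difference would be off by 0.2 kcal/mol, within the 0.7 kcal/mol allowed; and the 3-chlorophenyl member keeps the lower reaction energy from electronic energy to free energy.

How often such an estimate holds was counted on some computed cases of the class; for further cases it may hold less often.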